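Let us read the reacting atoms off the drawing: `C/[N+:5]([O-:4])=[CH:6]/c1ccc(F)cc1.C[C:9]#[C:8]C(F)(F)F>>C[N:5]1[O:4][C:9](C)=[C:8](C(F)(F)F)[C@H:6]1c1ccc(F)cc1`. C6 carries a hydrogen and the para-fluorophenyl ring and is doubly bonded to N5. N5 carries a methyl group and the formal positive charge, and O4 carries the formal negative charge. On the alkyne, C8 bears the trifluoromethyl group and C9 bears a methyl group.

As drawn, from left to right, this step is a 1,3-dipolar cycloaddition of a nitrone to an alkyne.

Two bonds form, C6-C8 and O4-C9, and at the transition state the reacting atoms make a ring of five atoms. The C8-C9 triple bond becomes a double bond, and C6-N5 drops to a single bond.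

Let us hear what a forecaster made of these structures. The forecaster reasoned that the linear alkyne must bend and partly lose a very strong triple bond. It thought the trifluoromethyl group would lower the alkyne's empty orbital and make it a reasonable partner for the oxygen end. The forecaster expected a further cost at C6 from the ring's conjugation as that carbon turns tetrahedral. It concluded that the barrier should lie somewhat above that of a simple nitrone with an activated alkene. For the overall energy, the forecaster expected a strongly exothermic step with two new single bonds and a ring double bond. It reasoned that the weak nitrogen-oxygen single bond and the lost aryl conjugation should cost part of that gain. It mistakenly took the double bond to be conjugated with the trifluoromethyl group, whose carbon is in fact saturated, and thought this would add to the release.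

Now we need a convention: the setting, unless another is named: electronic energy, ωB97M-V/def2-TZVP//B3LYP-D3(BJ)/def2-SVP, the gas phase, with a barrier measured from the separated molecules. The calculation gives a 9.9 kcal/mol barrier above the separated molecules, in electronic energy at ωB97M-V/def2-TZVP//B3LYP-D3(BJ)/def2-SVP in the gas phase. For the barrier, the blind forecast of 18.0 kcal/mol for the barrier in electronic energy above the separated molecules at ωB97M-V/def2-TZVP//B3LYP-D3(BJ)/def2-SVP in the gas phase lies 8.1 kcal/mol over the calculated value.

Where do we start the count? The two partners can also begin as a complex, and the same saddle point then stands at an 18.7 kcal/mol barrier above the complex of the two partners, in electronic energy at ωB97M-V/def2-TZVP//B3LYP-D3(BJ)/def2-SVP in the gas phase.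

We can put the same question to the method that made the structures. Counted from the complex of the two partners the barrier in electronic energy at B3LYP-D3(BJ)/def2-SVP in the gas phase is 11.6 kcal/mol higher than counted from the separated molecules. One caution: in a basis of this size each partner borrows the other's basis functions once the two are close, which lowers the complex and the transition state by a few kcal/mol against the separated molecules (basis-set superposition).

Now we keep those structures and change the method. One set of structures, the saddle point and the minima on both sides as optimised at B3LYP-D3(BJ)/def2-SVP, gives a barrier in electronic energy above the separated molecules in the gas phase of 5.7 kcal/mol at B3LYP-D3(BJ)/def2-SVP, 12.5 kcal/mol at M06-2X/def2-TZVP, 11.0 kcal/mol at ωB97X-D/6-311+G(d,p), 7.9 kcal/mol at ωB97X-D/def2-SVP and 9.9 kcal/mol at ωB97M-V/def2-TZVP. Against the starting method, from B3LYP-D3(BJ)/def2-SVP to M06-2X/def2-TZVP//B3LYP-D3(BJ)/def2-SVP the barrier, counted from the separated molecules, rises by 6.8 kcal/mol; both barriers are in electronic energy in the gas phase. Next, from B3LYP-D3(BJ)/def2-SVP to ωB97X-D/6-311+G(d,p)//B3LYP-D3(BJ)/def2-SVP the barrier, counted from the separated molecules, rises by 5.3 kcal/mol; both barriers are in electronic energy in the gas phase. Then from B3LYP-D3(BJ)/def2-SVP to ωB97X-D/def2-SVP//B3LYP-D3(BJ)/def2-SVP the barrier, counted from the separated molecules, rises by 2.2 kcal/mol; both barriers are in electronic energy in the gas phase.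

Last we swap the medium. At B3LYP-D3(BJ)/def2-SVP, in electronic energy, a conductor-like polarizable continuum model of toluene in place of the gas phase raises the barrier, counted from the separated molecules, by 1.9 kcal/mol. At B3LYP-D3(BJ)/def2-SVP, in electronic energy, the SMD (solvation model based on density) continuum model of toluene in place of the gas phase raises the barrier, counted from the separated molecules, by 2.7 kcal/mol. At B3LYP-D3(BJ)/def2-SVP, in electronic energy, a conductor-like polarizable continuum model of acetonitrile in place of the gas phase raises the barrier, counted from the separated molecules, by 3.6 kcal/mol. At B3LYP-D3(BJ)/def2-SVP, in electronic energy, the SMD (solvation model based on density) continuum model of acetonitrile in place of the gas phase raises the barrier, counted from the separated molecules, by 3.5 kcal/mol.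

Where does the step lead? The path has a reaction energy of -44.3 kcal/mol between the minima at the two ends of the path, in electronic energy at ωB97M-V/def2-TZVP//B3LYP-D3(BJ)/def2-SVP in the gas phase. Its starting method gives a reaction energy of -38.6 kcal/mol between the minima at the two ends of the path, in electronic energy at B3LYP-D3(BJ)/def2-SVP in the gas phase. The free partners have a reaction energy of -53.1 kcal/mol between the separate, relaxed molecules of the two sides, in electronic energy at ωB97M-V/def2-TZVP//B3LYP-D3(BJ)/def2-SVP in the gas phase. The blind forecast of -36.0 kcal/mol for the reaction energy in electronic energy between the separate, relaxed molecules of the two sides at ωB97M-V/def2-TZVP//B3LYP-D3(BJ)/def2-SVP in the gas phase lies 17.1 kcal/mol over the calculated value.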